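The reactant `C=[C:1]=[C:3](C)[N:5]=[C:9]=O` is an open chain. C3 carries a methyl group and the nitrogen N5 of an isocyanate group. On its other side C3 is double-bonded to C1, the middle carbon of an allene whose far end is a methylene group. C9 is the isocyanate carbon, held between N5 and an oxygen atom.

Which bonds must change to reach `C=[C:1]1[C:9](=O)[N:5]=[C:3]1C`? C9-C1 forms, and the chain closes to a ring of four atoms made of C1, C3, N5 and C9. In the drawn structures C3-C1 drops to a single bond, C3-N5 rises to a double bond and N5-C9 drops to a single bond. The methylene group stays double-bonded to C1 outside the ring, the oxygen stays double-bonded to C9, and the methyl group stays on C3.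

What shape does the saddle point have? The reacting atoms C1, C3, N5 and C9 form a ring of four atoms there. The saddle point and the minima on both sides of it were optimised at B3LYP-D3(BJ)/def2-SVP, and every other level is a single point on those structures.

How high is the climb, and where does the product end lie? A convention comes before any energy: barriers are counted from the minimum at the reactant end of the path; unless something else is named they are given in electronic energy, in the gas phase, at B3LYP-D3(BJ)/def2-SVP. For the ring closure the calculation finds a 35.7 kcal/mol barrier in electronic energy above the minimum at the reactant end of the path at B3LYP-D3(BJ)/def2-SVP in the gas phase. The two ends of the path are separated by a reaction energy in electronic energy between the minima at the two ends of the path at B3LYP-D3(BJ)/def2-SVP in the gas phase that comes to 6.5 kcal/mol.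

What does the level with the same name but lacking the D3(BJ) term give? The single points yield a 36.3 kcal/mol barrier in electronic energy above the minimum at the reactant end of the path at B3LYP/def2-SVP//B3LYP-D3(BJ)/def2-SVP in the gas phase. Set against the geometry's own level, in electronic energy in the gas phase, the change from B3LYP-D3(BJ)/def2-SVP to B3LYP/def2-SVP//B3LYP-D3(BJ)/def2-SVP moves the barrier, counted from the minimum at the reactant end of the path, by 0.5 kcal/mol, which counts as about the same. Between reactant and product this level has a reaction energy in electronic energy between the minima at the two ends of the path at B3LYP/def2-SVP//B3LYP-D3(BJ)/def2-SVP in the gas phase that comes to 6.8 kcal/mol.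

Next in line are the two levels that share the other basis set. How high is the barrier at each of them, and what becomes of the reaction energy? On the same structures the step has a 36.8 kcal/mol barrier in electronic energy above the minimum at the reactant end of the path at M06-2X/def2-TZVP//B3LYP-D3(BJ)/def2-SVP in the gas phase. It comes with a reaction energy in electronic energy between the minima at the two ends of the path at M06-2X/def2-TZVP//B3LYP-D3(BJ)/def2-SVP in the gas phase that comes to 4.8 kcal/mol.

The remaining level returns a 33.5 kcal/mol barrier in electronic energy above the minimum at the reactant end of the path at ωB97M-V/def2-TZVP//B3LYP-D3(BJ)/def2-SVP in the gas phase. As for the shift, in electronic energy in the gas phase, the change from B3LYP-D3(BJ)/def2-SVP to ωB97M-V/def2-TZVP//B3LYP-D3(BJ)/def2-SVP lowers the barrier, counted from the minimum at the reactant end of the path, by 2.2 kcal/mol. Its two minima are separated by a reaction energy in electronic energy between the minima at the two ends of the path at ωB97M-V/def2-TZVP//B3LYP-D3(BJ)/def2-SVP in the gas phase that comes to 0.8 kcal/mol.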